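What are the barrier and the reaction energy of the step `[NH2:9][c:8]1[n:4][cH:1][cH:5][cH:6][n:2]1>>[CH2:5]1[CH:1]=[N:4][C:8](=[NH:9])[N:2]=[CH:6]1`, in which the reactant `Nc1ncccn1` gives the product `N=C1N=CCC=N1`? On the convention: barriers are counted from the reactant as the data set optimised it; unless something else is named they are given in electronic energy, in the gas phase, at B97-D3/def2-mSVP. The energies at B97-D3/def2-mSVP are those of the data set of Grambow, Pattanaik and Green; the set checked that the motion of the imaginary mode fits the bonds that change and reports no path followed down from the saddle point; bond orders, charges and any energy named at B3LYP-D3(BJ)/def2-SVP are ours, on the data set's geometries.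

The solution begins with the drawn structures. The reactant is a six-membered ring holding two nitrogen atoms, N4 and N2, both bonded to C8, and C8 bears an exocyclic amino group whose nitrogen is N9. H9 is one of the hydrogen atoms on N9. C5 is the ring carbon opposite C8, bonded to C1 and C6. In the product the former H9 is bonded to C5, which is now a methylene carbon. So N9-H9 breaks and C5-H9 forms. In the drawing of the product N9-C8 is a double bond to an imine nitrogen, N4-C1 and C6-N2 are double bonds, and C1-C5 and C5-C6 are single bonds. Reactant and product are one molecule each, so this is an isomerisation.

What kind of transition state does this give? H9 is held between N9 and C5, and the reacting atoms form a ring of six atoms. How far is H9 from each of its two partners? The calculation gives N9-H9 measuring 1.01 Å in the reactant as the data set optimised it and C5-H9 measuring 1.11 Å in the product as the data set optimised it. At the saddle point it gives 1.63 Å for C5-H9 and 1.42 Å for N9-H9 at the transition state.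

How far has each of the two bonds changed? A word on the terms: by bond order is meant the Wiberg bond order in the IAO basis, by charge the IAO charge, at B3LYP-D3(BJ)/def2-SVP on the data set's geometries. The calculation gives a bond order of 0.43 for N9-H9 at the transition state and a bond order of 0.38 for C5-H9. As shares of the change, N9-H9 has made 53% of its change in bond order, and C5-H9 has made 42% of its change in bond order. On where the saddle point stands between the two sides: the transition state is central.

What has become of the ring bonds in the same picture? For the two bonds at C5 the calculation gives a bond order of 1.17 for C1-C5 at the transition state and a bond order of 1.17 for C5-C6. For the two ring bonds to nitrogen it gives a bond order of 1.70 for N4-C1 and a bond order of 1.69 for C6-N2. The exocyclic bond shows a bond order of 1.45 for N9-C8.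

How high is the barrier? The calculation gives a barrier of 86.7 kcal/mol in electronic energy at B97-D3/def2-mSVP in the gas phase (above the reactant as the data set optimised it). Where does the product stand in energy? The calculation gives a reaction energy of 34.3 kcal/mol in electronic energy at B97-D3/def2-mSVP in the gas phase (between the two sides as the data set optimised them). And the way back? For the reverse reaction it gives a reverse barrier of 52.5 kcal/mol in electronic energy at B97-D3/def2-mSVP in the gas phase (above the product as the data set optimised it).

Answer: a barrier of 86.7 kcal/mol in electronic energy at B97-D3/def2-mSVP in the gas phase (above the reactant as the data set optimised it); a reaction energy of 34.3 kcal/mol in electronic energy at B97-D3/def2-mSVP in the gas phase (between the two sides as the data set optimised them).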